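`CC(=O)O[C:9]([CH2:8][O:3][CH:1]=[CH2:7])=[CH2:2]`

C7-C2 has to form and O3-C8 has to break, and in the same step C1-O3 rises to a double bond, C8-C9 rises to a double bond, C7-C1 drops to a single bond and C9-C2 drops to a single bond. The whole change as drawn, with labels: `CC(=O)O[C:9]([CH2:8][O:3][CH:1]=[CH2:7])=[CH2:2]>>CC(=O)O[C:9](=[CH2:8])[CH2:2][CH2:7][CH:1]=[O:3]`.

The starting material, `[CH2:7]=[CH:1][O:3][CH2:8][C:9](=[CH2:2])OC(C)=O`, is an open-chain ether, and O3 is its ether oxygen. O3 has two carbon neighbours. On one side sits C1, which carries one hydrogen and is double-bonded to C7, a terminal methylene. On the other side sits C8, a methylene group, and C8 is joined to C9. C9 has three neighbours besides its own lone substituent count to worry about: C8, the terminal methylene C2 through the double bond, and the oxygen of an acetate group. Reading along the chain gives C2, C9, C8, O3, C1, C7, and the two ends of that stretch are C2 and C7. At the transition state the reacting atoms form a ring of six atoms. The acetate group on C9 is the one substituent on the stretch; every other carbon in it bears hydrogens alone.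

The product, `[CH2:8]=[C:9]([CH2:2][CH2:7][CH:1]=[O:3])OC(C)=O`, is open-chain too. O3 is now the carbonyl oxygen of an aldehyde at C1, and C1 keeps its hydrogen. From C1 the chain runs through two methylene groups, C7 and then C2, to C9. C9 still holds the acetate oxygen, and C8 is now the terminal methylene on C9. So the product is an enol acetate and an aldehyde at the two ends of one carbon chain. The acetate group's own bonds are the same on both sides of the arrow.

As drawn, this reaction is a Claisen-type [3,3]-sigmatropic rearrangement of an allyl vinyl or allyl aryl ether, sulfide or amine; a card of that class is counted over 55 such reactions that we have computed ourselves, each with a path that joins its two ends; all of them are computed here along the path that passes through a chair-shaped saddle point, and start from a 5-substituted allyl vinyl ether. At ωB97M-V/def2-TZVP//B3LYP-D3(BJ)/def2-SVP in the gas phase, all energies are electronic; a barrier counts from the minimum at the reactant end of the path. The card's barriers have a median of 30.3 kcal/mol; eight of ten lie between 26.8 kcal/mol and 32.8 kcal/mol. The card's test on itself: each member is left out in turn and given the median of the others; the mean absolute error is 1.9 kcal/mol, and 62% of the estimates lie within two kcal/mol. This reaction's own estimate, made without it, is 30.3 kcal/mol. Its calculated barrier is 33.0 kcal/mol. Among the card's barriers this one lies over the upper end of the span that holds eight of ten. At 2.7 kcal/mol too low, the estimate's miss is larger than the card's mean error of 1.9 kcal/mol. At the saddle point, for C7-C2 the card's middle eight tenths run from 2.24 Å to 2.38 Å, the card's estimate is 2.33 Å, the calculated length 2.31 Å; for O3-C8 the card's middle eight tenths run from 1.82 Å to 1.93 Å, the card's estimate is 1.90 Å, the calculated length 1.90 Å. As judged by how far its bonds have changed, the saddle point is central.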